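How high is the barrier for this step, and which number should I quote when someone asks for "the barrier"?

Let's begin with what sits around the reacting atoms in `C/[C:6](=[CH:1]/[C:9](c1cccnc1)=[O:4])[O:2][CH:5]=O>>C[C:6](/[CH:1]=[C:9](/c1cccnc1)[O:4][CH:5]=O)=[O:2]`. On the left, C6 carries a methyl group and a double bond to C1. C6 also carries O2, and O2 carries the formyl carbon C5. C1 is joined to C9, which bears a pyridine ring and the carbonyl oxygen O4. Reading across to the right, O4-C5 forms and O2-C5 breaks. C6-O2 rises to a double bond and C1-C6 drops to a single bond. C9-C1 rises to a double bond and O4-C9 drops to a single bond.

The step drawn here, read from left to right, is a 1,5-shift of an acyl group between the two oxygens of an enol ester of a 1,3-dicarbonyl compound.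

One would expect O4 to attack C5 under the push of O2 through the alkene. The forecaster reasoned that O4 was a weak nucleophile and that C5 had to turn roughly tetrahedral between two partial bonds to oxygen. The forecaster concluded that these costs would set the barrier. The forecaster judged the two ends to be closely matched. It reasoned that an aryl group would prefer conjugation with a carbonyl over a place on an alkene carbon beside an ester. The product should then lie above the reactant.

Now for the numbers, with one convention first: the level is ωB97M-V/def2-TZVP//B3LYP-D3(BJ)/def2-SVP in the gas phase, the energies are given in electronic energy and a barrier is counted from the reactant at its lowest located minimum, unless something else is named. The calculation places this saddle point at a barrier of 11.8 kcal/mol at ωB97M-V/def2-TZVP//B3LYP-D3(BJ)/def2-SVP in the gas phase, in electronic energy, above the reactant at its lowest located minimum. The blind forecast of 27.0 kcal/mol for the barrier in electronic energy above the reactant at its lowest located minimum at ωB97M-V/def2-TZVP//B3LYP-D3(BJ)/def2-SVP in the gas phase was 15.2 kcal/mol too high.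

That is one way of quoting the barrier, so let's go through the kinds of energy in turn. Zero-point energy is the vibrational energy that a molecule keeps even in its lowest vibrational state. With that term in place, we reach a barrier of 11.5 kcal/mol at ωB97M-V/def2-TZVP//B3LYP-D3(BJ)/def2-SVP in the gas phase, in electronic energy with zero-point energy, above the reactant at its lowest located minimum. Enthalpy comes next, with a barrier of 10.9 kcal/mol at ωB97M-V/def2-TZVP//B3LYP-D3(BJ)/def2-SVP in the gas phase, in enthalpy, above the reactant at its lowest located minimum. Free energy brings a barrier of 12.6 kcal/mol at ωB97M-V/def2-TZVP//B3LYP-D3(BJ)/def2-SVP in the gas phase, in free energy (harmonic, 1 atm), above the reactant at its lowest located minimum. The standard state can be changed here, which gives a barrier of 12.6 kcal/mol at ωB97M-V/def2-TZVP//B3LYP-D3(BJ)/def2-SVP in the gas phase, in free energy (harmonic, 1 M), above the reactant at its lowest located minimum. The low modes can be handled differently too, and that yields a barrier of 12.2 kcal/mol at ωB97M-V/def2-TZVP//B3LYP-D3(BJ)/def2-SVP in the gas phase, in free energy (low modes after Grimme, 1 atm), above the reactant at its lowest located minimum. Changing the standard state once again leaves us with a barrier of 12.2 kcal/mol at ωB97M-V/def2-TZVP//B3LYP-D3(BJ)/def2-SVP in the gas phase, in free energy (low modes after Grimme, 1 M), above the reactant at its lowest located minimum.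

Next, keep the structures and change the method. With the saddle point and the minima on both sides kept as optimised at B3LYP-D3(BJ)/def2-SVP, the barrier in electronic energy above the reactant at its lowest located minimum in the gas phase comes to 10.5 kcal/mol at B3LYP-D3(BJ)/def2-SVP, 10.1 kcal/mol at B3LYP-D3(BJ)/def2-TZVP, 8.8 kcal/mol at PBE0-D3(BJ)/def2-TZVP, 12.2 kcal/mol at ωB97X-D/6-311+G(d,p) and 11.8 kcal/mol at ωB97M-V/def2-TZVP. Taken one at a time, in electronic energy in the gas phase, the change from B3LYP-D3(BJ)/def2-SVP to B3LYP-D3(BJ)/def2-TZVP//B3LYP-D3(BJ)/def2-SVP moves the barrier, counted from the reactant at its lowest located minimum, by 0.4 kcal/mol: the two values count as about the same. Similarly, in electronic energy in the gas phase, the change from B3LYP-D3(BJ)/def2-SVP to PBE0-D3(BJ)/def2-TZVP//B3LYP-D3(BJ)/def2-SVP lowers the barrier, counted from the reactant at its lowest located minimum, by 1.7 kcal/mol. Then, in electronic energy in the gas phase, the change from B3LYP-D3(BJ)/def2-SVP to ωB97X-D/6-311+G(d,p)//B3LYP-D3(BJ)/def2-SVP raises the barrier, counted from the reactant at its lowest located minimum, by 1.7 kcal/mol.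

A continuum around the molecule is the final variation. First, going from the gas phase to a conductor-like polarizable continuum model of acetonitrile at B3LYP-D3(BJ)/def2-SVP, in electronic energy, moves the barrier, counted from the reactant at its lowest located minimum, by 0.0 kcal/mol: the two values count as about the same. Likewise, going from the gas phase to the SMD (solvation model based on density) continuum model of acetonitrile at B3LYP-D3(BJ)/def2-SVP, in electronic energy, moves the barrier, counted from the reactant at its lowest located minimum, by 0.3 kcal/mol: the two values count as about the same. For the second solvent, going from the gas phase to a conductor-like polarizable continuum model of toluene at B3LYP-D3(BJ)/def2-SVP, in electronic energy, moves the barrier, counted from the reactant at its lowest located minimum, by 0.0 kcal/mol: the two values count as about the same. Finally, going from the gas phase to the SMD (solvation model based on density) continuum model of toluene at B3LYP-D3(BJ)/def2-SVP, in electronic energy, moves the barrier, counted from the reactant at its lowest located minimum, by 0.4 kcal/mol: the two values count as about the same.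

That leaves the question of where the step leads. The path closes with a 0.6 kcal/mol reaction energy at B3LYP-D3(BJ)/def2-SVP in the gas phase, in electronic energy, between the minima at the two ends of the path. The path also ends with a 0.8 kcal/mol reaction energy at ωB97M-V/def2-TZVP//B3LYP-D3(BJ)/def2-SVP in the gas phase, in electronic energy, between the minima at the two ends of the path. The two species also show a 0.8 kcal/mol reaction energy at ωB97M-V/def2-TZVP//B3LYP-D3(BJ)/def2-SVP in the gas phase, in electronic energy, between the reactant and the product, each at its lowest located minimum. The blind forecast of 1.0 kcal/mol for the reaction energy in electronic energy between the reactant and the product, each at its lowest located minimum at ωB97M-V/def2-TZVP//B3LYP-D3(BJ)/def2-SVP in the gas phase was 0.2 kcal/mol too high, which counts as a hit.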